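Let us put the partners on the board and read them as drawn. The diene is `C[C:7]([CH:3]=[CH2:6])=[CH2:2]`, with its methyl group on C7 and its two methylene ends at C2 and C6. The 3-furyl member brings the aldehyde `c1cc(C[CH:9]=[O:8])co1`, and the dimethylcarbamoyl member brings `CN(C)C(=O)C[CH:9]=[O:8]`. In both aldehydes C9 is the carbonyl carbon, O8 is its oxygen, and a methylene sits on C9. The one change we have made hangs on that methylene: it stands on no atom that gains a bond, but on a neighbour of one.

Now we write out the reaction for the 3-furyl member: `C[C:7]([CH:3]=[CH2:6])=[CH2:2].c1cc(C[CH:9]=[O:8])co1>>C[C:7]1=[CH:3][CH2:6][C@H:9](Cc2ccoc2)[O:8][CH2:2]1`. The new bonds are C6-C9 and C2-O8, and they close a six-membered ring. C9-O8 drops to a single bond, and so do C6-C3 and C7-C2, while C3-C7 rises to a double bond. The partner member ends as `CC1=CC[C@@H](CC(=O)N(C)C)OC1`, with the same ring.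

What should the change do? From the structures alone the forecaster reasoned that the amide carbonyl would pull electron density from C9 through the methylene. It expected this to make the aldehyde a stronger partner for the diene. The forecaster thought the 3-furyl group would be close to neutral and would leave its aldehyde unactivated. It reasoned that the intervening methylene would weaken the whole effect. The forecaster expected the dimethylcarbamoyl member to have the lower barrier, and it guessed a size for the gap.

Here the level is ωB97M-V/def2-TZVP//B3LYP-D3(BJ)/def2-SVP in the gas phase, energies are told in electronic energy and a barrier is measured from the separated molecules, save where something else is named. On the ordering of the pair: the blind forecast that the dimethylcarbamoyl member would have the lower barrier holds: the barrier in electronic energy above the separated molecules at ωB97M-V/def2-TZVP//B3LYP-D3(BJ)/def2-SVP in the gas phase for the 3-furyl member, 26.9 kcal/mol, is higher than that for the dimethylcarbamoyl member, 25.1 kcal/mol. The blind forecast of 1.5 kcal/mol for the gap by which the dimethylcarbamoyl member would lie below the other, both barriers taken in electronic energy above the separated molecules at ωB97M-V/def2-TZVP//B3LYP-D3(BJ)/def2-SVP in the gas phase, came out 0.3 kcal/mol too small, which counts as a hit. Across the pair, the barrier in electronic energy above the separated molecules at ωB97M-V/def2-TZVP//B3LYP-D3(BJ)/def2-SVP in the gas phase of the 3-furyl member lies 1.8 kcal/mol above that of the dimethylcarbamoyl member.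

Now we go to the saddle points. In the calculation the reacting atoms form a ring of six atoms in each member, with an exo shape. One convention for the board: by bond order is meant the Wiberg bond order in the IAO basis, at B3LYP-D3(BJ)/def2-SVP. The varied group stands on the methylene at C9. Our question goes to C6-C9, then to C2-O8, and then to how evenly the two bonds move. The two members are about the same in the mean share of their change in bond order that the two forming bonds have made, the share of its change in bond order that C6-C9 has made, the share of its change in bond order that C2-O8 has made and the synchronicity, all at the transition state. As for the place of the saddle point on the path, the transition state is central in both members.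

What about the far end of the step? There, the reaction energy in electronic energy between the separate, relaxed molecules of the two sides at ωB97M-V/def2-TZVP//B3LYP-D3(BJ)/def2-SVP in the gas phase for the dimethylcarbamoyl member, -28.7 kcal/mol, and that for the 3-furyl member, -28.2 kcal/mol, are about the same. Finally, the method that gave us the geometries has its own barriers: the barrier in electronic energy above the separated molecules at B3LYP-D3(BJ)/def2-SVP in the gas phase for the 3-furyl member, 21.0 kcal/mol, is higher than that for the dimethylcarbamoyl member, 18.1 kcal/mol.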